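In the substrate `CO[c:6]1c(CC=C(C)C)c(O)c[c:8](CCc2ccccc2)[cH:9]1`, the ring carbon C9 bears a hydrogen and stands between C6, which carries the methoxy group, and C8, which carries the phenethyl chain. The two cases discussed here differ in the radical that attacks C9: the trifluoromethyl radical `F[C:7](F)F` or the methyl radical `[CH3]`. The change sits on C7, the radical carbon, which carries three fluorines in one member and three hydrogens in the other. For the trifluoromethyl radical the step is drawn as `CO[c:6]1c(CC=C(C)C)c(O)c[c:8](CCc2ccccc2)[cH:9]1.F[C:7](F)F>>CO[C:6]1C(CC=C(C)C)=C(O)C=[C:8](CCc2ccccc2)[C@H:9]1[C:7](F)(F)F`, and the step of the methyl radical is drawn alike. In both, the new bond C9-C7 forms. OrbMol v2, a neural network potential, gave the numbers.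

The forecaster reasoned that the methyl radical would gain little from the ring and would have to pyramidalise. The forecaster thought that the trifluoromethyl radical would draw charge out of the oxygen-bearing ring through a low-lying singly occupied orbital. The forecaster expected a more exothermic bond formation to pull that transition state early. The forecaster concluded that the trifluoromethyl radical would have the lower barrier, and it guessed how wide the gap between the members would be.

The measure is electronic energy in the gas phase, the zero the separated molecules, where nothing else is named. The blind forecast that the trifluoromethyl radical member would have the lower barrier holds: the barrier for the methyl radical member, 7.8 kcal/mol, is higher than that for the trifluoromethyl radical member, -0.5 kcal/mol. Each barrier comes from one starting conformer only. As to the size of the difference, the blind forecast of 6.0 kcal/mol for the gap by which the trifluoromethyl radical member would lie below the other, came out 2.3 kcal/mol too small. The barrier of the methyl radical member lies 8.3 kcal/mol above that of the trifluoromethyl radical member. For this class the separated reactants are raised by four tenths of a kcal/mol to match DFT.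

At each transition state, the bond to ask about is the one drawn as forming, between the ring and the incoming radical. C9-C7 at the transition state of the trifluoromethyl radical member, 2.20 Å, is longer than that bond at the transition state of the methyl radical member, 2.15 Å.

The products are `CO[C:6]1C(CC=C(C)C)=C(O)C=[C:8](CCc2ccccc2)[C@H:9]1[C:7](F)(F)F` and `CO[C]1C(CC=C(C)C)=C(O)C=C(CCc2ccccc2)[C@H]1C`. In each, C9 carries the incoming carbon group beside its hydrogen, and the unpaired electron is drawn on C6. For the step as a whole, the reaction energy between the separate, relaxed molecules of the two sides for the methyl radical member, -15.1 kcal/mol, is higher than that for the trifluoromethyl radical member, -23.8 kcal/mol. The potential was fitted to ωB97M-V/def2-TZVPD.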